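The forecaster saw the drawn structures, the list of bonds that change, the level and the medium. It saw no geometry of the saddle point and no energy. The reactant is `C[C:6](C)(/[N:7]=[CH:8]/C)[N:4](C)N` and the product is `C[C:6](C)=[N:7][C@@H:8](C)[N:4](C)N`. In the reactant N4, the methylated nitrogen of the hydrazine unit, is bonded to C6, a carbon with two methyl groups that is also bonded to N7. N7 is doubly bonded to C8, which bears one methyl group and one hydrogen. In the product N4 is bonded to C8, and the double bond stands between C6 and N7. So N4-C6 breaks and C8-N4 forms. C6-N7 rises to a double bond, and C8-N7 drops to a single bond. The four reacting atoms form a ring of four atoms at the transition state, and the product side is one molecule.

From these structures the forecaster reasoned toward a barrier. It reasoned that N4 could take on negative charge, with its lone pair and its neighbouring nitrogen. The remaining three-atom unit was expected to take on a delocalised positive character. The forecaster thought that the methyl groups on C6 and C8 would stabilise this partial cation. It reasoned that the lone pair of N4 would ease the shift. The forecaster judged all the same that a four-centre arrangement should be costly in a medium that gives no help in separating charge, and its guess for the barrier was made on these reasons.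

On the position, the forecaster reasoned that the two sides exchange like bonds for like bonds. The reaction energy should then be close to zero, and the transition state was expected to be central. N4 was expected to stand about equally distant from C6 and C8, with both partial bonds stretched. The forecaster expected N4-C6 to be slightly the longer of the two, since it thought C6 the carbon that would stabilise a cation better.

Now the geometry. The optimised saddle point shows lengths of 1.70 Å for N4-C6 and 1.69 Å for C8-N4 at the transition state. Set side by side: N4-C6 at the transition state, 1.70 Å, and C8-N4, 1.69 Å, are about the same.

Lengths alone do not say how much bonding remains, and for that a convention is needed: the charges are IAO charges and the bond orders are of Wiberg's kind, in the IAO basis, at B3LYP-D3(BJ)/def2-SVP on the data set's geometries. The calculation gives a bond order of 0.71 for N4-C6 at the transition state and a bond order of 0.70 for C8-N4. The two bonds to N7 show a bond order of 1.12 for C6-N7 and a bond order of 1.21 for C8-N7. On each bond's share of its change: N4-C6 has made 28% of its change in bond order, and C8-N4 has made 72% of its change in bond order. Averaged, the two forming and breaking bonds have made 50% of their change in bond order on average. On the question of separated charge, the calculation gives N4 with a charge of -0.02 e, C6 with a charge of 0.29 e and C8 with a charge of 0.16 e.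

For the energies, the level is B3LYP-D3/TZVP in the gas phase and the energies are given in electronic energy, unless something else is named; a barrier is counted from the reactant as the data set optimised it on its own. The RGD1 data set reports no path followed from this saddle point at a DFT level; it assigned the saddle point to this reaction with a trained classifier; the energies, at B3LYP-D3/TZVP, are the set's own, and the bond orders and charges are ours, at B3LYP-D3(BJ)/def2-SVP on the set's geometries. The data set lists this step in the opposite direction: the side told here as the reactant is the one that it lists as the product, and the barrier told here is counted from the data set's own energies of the saddle point and of that side. For the shift of N4 the calculation gives a barrier of 54.5 kcal/mol in electronic energy at B3LYP-D3/TZVP in the gas phase (above the reactant as the data set optimised it on its own). Between the two sides it gives a reaction energy of -3.9 kcal/mol in electronic energy at B3LYP-D3/TZVP in the gas phase (between the molecules of the two sides, each as the data set optimised it on its own). The back reaction has a reverse barrier in electronic energy at B3LYP-D3/TZVP in the gas phase (above the product as the data set optimised it on its own) that comes to 58.4 kcal/mol.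

The verdicts can then be taken item by item. On the barrier: the blind forecast of 40.0 kcal/mol for the barrier in electronic energy at B3LYP-D3/TZVP in the gas phase (above the reactant as the data set optimised it on its own) lies 14.5 kcal/mol under the calculated value. On the position of the saddle point: the blind forecast that the transition state would be central holds: the transition state is central. On the breaking bond: the blind forecast of 2.10 Å for N4-C6 at the transition state is 0.40 Å longer than the calculated value. On the forming bond: the forecast of 2.05 Å for C8-N4 is 0.36 Å longer than the calculated value.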